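Take the bonds that have to be made and broken in `Fc1ccccc1[C:2]#[N+:7][S-:3].C[C:5](C=O)=[CH2:8]>>C[C@@:5]1(C=O)[C:2](c2ccccc2F)=[N:7][S:3][CH2:8]1`: C2-C5 and S3-C8 form, nothing breaks outright, C2-N7 drops to a double bond and C5-C8 drops to a single bond. What are you looking at on the left? A nitrile sulfide: a chain of three atoms, C2, N7 and S3, with a triple bond from C2 to N7, a formal plus charge on N7 and a formal minus charge on S3. The fluorophenyl ring stands on C2, with its fluorine ortho to that attachment. And on the right? A small alkene: C5 carries a methyl group and a formyl group and is double-bonded to C8, a methylene end.

Now put your finger on the two ends of the chain, C2 and S3. Which alkene carbon goes to which end? The product tells you: C2 is bonded to C5, the carbon with the two substituents, and S3 is bonded to the methylene carbon C8. Walk round the product's ring: C5, C2, N7, S3, C8 and back to C5. How many atoms is that? Five, so you have a five-membered ring with sulfur and nitrogen as neighbours.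

What has become of the formal charges? The product is drawn with none. N7 now has a double bond to C2 and a single bond to S3, and S3 has two single bonds, to N7 and to C8. C5 now has four single bonds, to the methyl carbon, the formyl carbon, C2 and C8, so it is a stereocentre, and the product is drawn as one of its two mirror forms. Which parts stay out of it? The formyl group keeps its carbon-oxygen double bond, and the fluorophenyl ring stays as drawn. All these changes belong to the same step, with one saddle point between the partners and the product. How high is that saddle point?

Energies are electronic, at B3LYP-D3(BJ)/def2-SVP; the barrier is counted from the complex of the two partners; each number in a solvent rests on single points at the gas-phase geometries and is set against the gas phase; 0.5 kcal/mol or less counts as about the same. For this step the calculation arrives at a barrier of 11.5 kcal/mol in the gas phase. In the conductor-like model acetonitrile raises the barrier by 0.3 kcal/mol and toluene raises it by 0.1 kcal/mol: both count as about the same as in the gas phase. In SMD acetonitrile raises the barrier by 0.4 kcal/mol and toluene raises it by 0.5 kcal/mol: both count as about the same as in the gas phase. For each solvent the two continuum models, the conductor-like one and SMD, give barriers within 0.5 kcal/mol of each other. The charges are IAO charges. The labelled atoms are, as drawn, C2, N7 and S3 of the nitrile sulfide and C5 and C8 of the alkene; at them C2-C5 and S3-C8 form, C2-N7 drops to a double bond and C5-C8 drops to a single bond. Signs aside, the labelled atoms bear 0.19 e more charge at the transition state than at the reactant end of the path. Of every 100 steps computed alike whose labelled atoms bear over 0.10 e more charge, signs aside, at the transition state, acetonitrile in the conductor-like model lowers the barrier in 64, leaves it about the same in 21 and raises it in 15: this step is one of the 21 with about the same barrier; in SMD acetonitrile leaves this step's barrier about the same.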